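`C[C:9]#[N+:7][O-:4].C/[CH:6]=[N:8]/c1ccc(Cl)cc1`

What bonds change in the reaction below, how high is its barrier, and what margin does it teach for a further reaction of the same class?

A methyl group sits on each reacting carbon, C9 and C6, and a para-chlorophenyl ring sits on N8, in `C[C:9]#[N+:7][O-:4].C/[CH:6]=[N:8]/c1ccc(Cl)cc1>>C[C:9]1=[N:7][O:4][C@H:6](C)[N:8]1c1ccc(Cl)cc1`. As drawn, from left to right, this step is a 1,3-dipolar cycloaddition of a nitrile oxide to an imine.

The nitrile oxide `C[C:9]#[N+:7][O-:4]` brings a chain of three reacting atoms: C9, N7 and O4. C9 is joined to N7 by a triple bond, and the methyl group is its one substituent. N7 bears a formal positive charge. O4, joined to N7 by a single bond, bears a formal negative charge. The imine `C/[CH:6]=[N:8]/c1ccc(Cl)cc1` brings two reacting atoms, C6 and N8, joined by a double bond. C6 carries a methyl group and a hydrogen, and N8 carries the aryl ring, whose chlorine stands para to N8.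

Two bonds must form, each linking one end of the chain to one atom of the imine. C9-N8 forms, a new bond from the carbon end of the nitrile oxide to the imine nitrogen. O4-C6 forms, a new bond from the oxygen end to the imine carbon. In the same step C9-N7 drops to a double bond and N8-C6 drops to a single bond. N7-O4 is drawn as a single bond on both sides of the arrow. At the saddle point C9, N7, O4, C6 and N8 form a ring of five atoms.

The product `C[C:9]1=[N:7][O:4][C@H:6](C)[N:8]1c1ccc(Cl)cc1` holds a new five-membered ring, and the formal charges of N7 and O4 are gone. C9 bears its methyl group and is bonded to both ring nitrogens. C6 bears its methyl group and hydrogen between O4 and N8, and is drawn as a stereocentre of one configuration. N8 is now bonded to three carbons: C9, C6 and the aryl ring.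

Counted from the separated molecules; in this class two molecules meet at the saddle point; all at B3LYP-D3(BJ)/def2-SVP, geometries and harmonic frequencies too, as ideal gases at 298.15 K and 1 atm each. Added here are the changes in zero-point energy and thermal enthalpy and the entropy term, which is minus the temperature times the change in entropy. 5.6 kcal/mol in electronic energy, 18.7 kcal/mol in free energy: a correction of +13.1 kcal/mol. Two molecules become one unit at the saddle point, so free motion turns into vibration: the entropy term alone comes to +12.7 kcal/mol. In the 57 reactions counted for this class the median correction is +13.4 kcal/mol, four in five from +11.7 kcal/mol to +14.5 kcal/mol; here it lies inside that range. For a further reaction of the class: its electronic barrier plus 13.4 kcal/mol, margin 1.7 kcal/mol: enough in at least four of five counted reactions. Here: 5.6 kcal/mol plus 13.4 kcal/mol makes 19.0 kcal/mol, against 18.7 kcal/mol computed: 0.3 kcal/mol apart, inside the margin.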